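Start with what the drawing shows. The reactant `[CH2:9]=[CH:8]/[CH:6]=[CH:5]\[CH:7]=[CH:4]\COC` is an open chain of three double bonds, and a methoxymethyl group hangs on C4, one of the two chain ends; the other end, C9, is a plain methylene end. The ether oxygen sits one saturated carbon away from C4. In the product `COC[C@H:4]1[CH:7]=[CH:5][CH:6]=[CH:8][CH2:9]1` the chain has become a six-membered ring. The new bond C9-C4 forms. C9-C8, C6-C5 and C7-C4 each drop to a single bond, and C8-C6 and C5-C7 each rise to a double bond.

The forecaster reasoned that the methoxymethyl group would not conjugate with the chain and should change the closure only slightly. It expected the barrier to lie near that of the bare triene. It thought the number might come out a shade above that, because the count would start from an extended chain that should first twist about two single bonds. For the reaction energy the forecaster argued that swapping a pi bond for a sigma bond should pay off, and that lost conjugation would take some of it back.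

Now a word on conventions: unless something else is named, an energy here is an electronic energy at ωB97M-V/def2-TZVP on geometries from B3LYP-D3(BJ)/def2-SVP in the gas phase, and a barrier is counted from the reactant at its lowest located minimum. For the ring closure the calculation gives a barrier in electronic energy above the reactant at its lowest located minimum at ωB97M-V/def2-TZVP//B3LYP-D3(BJ)/def2-SVP in the gas phase that comes to 29.8 kcal/mol. The blind forecast of 32.0 kcal/mol for the barrier in electronic energy above the reactant at its lowest located minimum at ωB97M-V/def2-TZVP//B3LYP-D3(BJ)/def2-SVP in the gas phase was 2.2 kcal/mol too high. As for the energy of the closure as a whole, the blind forecast of -18.0 kcal/mol for the reaction energy in electronic energy between the separate, relaxed molecules of the two sides at ωB97M-V/def2-TZVP//B3LYP-D3(BJ)/def2-SVP in the gas phase was 1.5 kcal/mol too high, which counts as a hit.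

The same saddle point can be quoted in other kinds of energy. Zero-point energy is the vibrational energy that a molecule keeps even in its lowest vibrational state. With that term included, going from electronic energy to electronic energy with zero-point energy at B3LYP-D3(BJ)/def2-SVP in the gas phase moves the barrier, counted from the reactant at its lowest located minimum, by 0.0 kcal/mol, which counts as about the same. One step on, going from electronic energy to enthalpy at B3LYP-D3(BJ)/def2-SVP in the gas phase moves the barrier, counted from the reactant at its lowest located minimum, by 0.8 kcal/mol, which counts as about the same. Then, going from electronic energy to free energy (harmonic, 1 atm) at B3LYP-D3(BJ)/def2-SVP in the gas phase raises the barrier, counted from the reactant at its lowest located minimum, by 1.2 kcal/mol. With the soft vibrations treated separately and the standard state changed, the closure has a barrier in free energy (low modes after Grimme, 1 M) above the reactant at its lowest located minimum at ωB97M-V/def2-TZVP//B3LYP-D3(BJ)/def2-SVP in the gas phase that comes to 30.9 kcal/mol.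

The starting point of the count is the remaining choice. From the folded chain that the path itself leads back to, the computed result is a barrier in electronic energy above the minimum at the reactant end of the path at ωB97M-V/def2-TZVP//B3LYP-D3(BJ)/def2-SVP in the gas phase that comes to 21.4 kcal/mol.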